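`C/[CH:4]=[NH+:5]/[CH-:8]N.C[CH2:3]C`

Which bonds have to be made and broken among C3, C4, N5, C8 and H3 in `C/[CH:4]=[NH+:5]/[CH-:8]N.C[CH2:3]C>>C[CH2:4][NH:5][CH:8](N)[CH:3](C)C`? This step is classed by the bonds that change in it: a carbon-carbon bond forms, a carbon-hydrogen bond forms, a carbon-hydrogen bond breaks and a carbon-nitrogen double bond becomes a single bond; the other members are steps that start from two molecules, taken from a public data set and computed anew, that share this pattern. Membership goes by the changing bonds and by which of them share an atom, not by what else the molecules bear; the largest member has 10 non-hydrogen atoms.

Take the two molecules in turn. What is `C/[CH:4]=[NH+:5]/[CH-:8]N`? You see a chain of three reacting atoms, C4, N5 and C8. C4 bears a methyl group and one hydrogen and is double-bonded to N5. N5 carries one hydrogen and a formal positive charge. C8 carries a formal negative charge, one hydrogen and an amino group. And `C[CH2:3]C`? That is propane, and its central carbon C3 bears two methyl groups, the hydrogen H3 and one further hydrogen.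

What has to happen at these atoms? C3-H3 breaks, and H3 passes to the other molecule, where the new bond C4-H3 forms. The new bond C8-C3 joins the two carbon skeletons, and C4-N5 drops to a single bond. At the saddle point the reacting atoms form a ring of five atoms: C3, H3, C4, N5 and C8.

What do you get? You get one neutral molecule, `C[CH2:4][NH:5][CH:8](N)[CH:3](C)C`. Its C4 now bears two hydrogens, the former H3 among them, and its C8 now bears an isopropyl group, whose central carbon is C3. The formal charges on N5 and C8 are gone.

On geometries from B3LYP-D3(BJ)/def2-SVP throughout: electronic energies in the gas phase, with barriers from the separated molecules. 29.1 kcal/mol at M06-2X/def2-TZVP, 27.7 kcal/mol at ωB97M-V/def2-TZVP: this step's barrier moves by -1.4 kcal/mol between the two. Over 78 steps of the class, computed alike, that change has a median of -1.2 kcal/mol; its middle eight tenths run from -1.8 kcal/mol to -0.5 kcal/mol: this step lies inside that span. Add the class's median to a barrier at M06-2X/def2-TZVP: in eight of ten or more of these steps the sum lay within 0.7 kcal/mol of the barrier at ωB97M-V/def2-TZVP; on a next step of the class allow for as much. Left as it stands, this step's 29.1 kcal/mol at M06-2X/def2-TZVP lies 1.4 kcal/mol from its barrier at ωB97M-V/def2-TZVP; the class's median added gives a sum of 27.9 kcal/mol, 0.2 kcal/mol away: within the allowance. This step is itself among the 78 steps counted.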